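Looking at `O=C(O)N1CC(=NO)C1` going to `O=C(O)N(O)C12CN1C2`, the forecaster thought at once of a carboxyl group handed over inside one molecule, from the ring nitrogen to the oxime nitrogen. With labels the step is `O=[C:2](O)[N:4]1C[C:5](=[N:1]O)C1>>O=[C:2](O)[N:1](O)[C:5]12C[N:4]1C2`. Reading the drawings: N4 sits in a four-membered ring and carries the carboxyl carbon C2. C5 is the ring carbon across from N4 and is double-bonded to N1, which bears a hydroxyl group. In the product C2 hangs on N1, and N4 is joined straight to C5. The bond list is this: N4-C5 forms, C2-N1 forms, N4-C2 breaks, and C5-N1 drops to a single bond.

Now the forecast, before any number. The forecaster reasoned that the link between the ring nitrogen and the carboxyl carbon is a stabilised carbamate-type bond and would be costly to break. It reasoned that an oxime nitrogen bearing a hydroxyl group should be a weak nucleophile, and that the double bond to the neighbouring carbon would have to be given up as well. The forecaster pictured the product as a tight nitrogen cage and expected the step to cost energy overall. The approach of the oxime nitrogen to the carboxyl carbon was expected to come from an awkward angle. From all this the forecaster concluded that the barrier should be that of a very difficult thermal rearrangement. For the geometry, the forecaster pictured the carboxyl carbon passing through a tetrahedral-like arrangement with both nitrogens attached. The new bond to the oxime nitrogen should then be an elongated single bond, and the old bond to the ring nitrogen should be stretched but still partly engaged. A costly step to a cage product should, the forecaster argued, have a late transition state.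

On to the calculation. At the saddle point the reacting atoms N4, C2, N1 and C5 close a ring of four atoms. The forming carboxyl link comes out as C2-N1 measuring 1.72 Å at the transition state, on its way to C2-N1 measuring 1.36 Å at the product end of the path. The blind forecast of 1.62 Å for C2-N1 at the transition state was 0.10 Å too short, which counts as a hit. The departing link starts as N4-C2 measuring 1.36 Å at the reactant end of the path, and the optimised saddle point has N4-C2 measuring 1.69 Å at the transition state. For this bond, the forecast of 1.95 Å for N4-C2 was 0.26 Å too long. The cross-ring contact is N4-C5 measuring 1.70 Å.

Energy next, with the convention stated once: unless something else is named, an energy here is an electronic energy at ωB97M-V/def2-TZVP on geometries from B3LYP-D3(BJ)/def2-SVP in the gas phase, and a barrier is counted from the minimum at the reactant end of the path. The two ends of the path are separated by a 37.5 kcal/mol reaction energy in electronic energy between the minima at the two ends of the path at ωB97M-V/def2-TZVP//B3LYP-D3(BJ)/def2-SVP in the gas phase. The climb to the saddle point is a barrier of 81.3 kcal/mol in electronic energy above the minimum at the reactant end of the path at ωB97M-V/def2-TZVP//B3LYP-D3(BJ)/def2-SVP in the gas phase. On its height, the blind forecast of 58.0 kcal/mol for the barrier in electronic energy above the minimum at the reactant end of the path at ωB97M-V/def2-TZVP//B3LYP-D3(BJ)/def2-SVP in the gas phase was 23.3 kcal/mol too low.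

Where on the path does the saddle point sit? A note on definitions: charges are IAO charges and bond orders are Wiberg bond orders in the IAO basis, at B3LYP-D3(BJ)/def2-SVP. Bond by bond, N4-C5 has made 61% of its change in bond order at the transition state, C2-N1 has made 51% of its change in bond order, and N4-C2 has made 46% of its change in bond order. As a mean, the three forming and breaking bonds have made 52% of their change in bond order on average. The path has a single stage, with a synchronicity of 0.92 at the transition state. The blind forecast that the transition state would be late does not hold: the saddle point is central.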